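One alkene carbon stands between two charged atoms in this drawing, a nitrogen with three methyl groups and a formal positive charge on one side, a vinyl carbon with one methyl group and a formal negative charge on the other: `C/[C-:2]=C(\O)[N+:6](C)(C)[CH3:5]>>C[C:2](=C(O)[N:6](C)C)[CH3:5]`. A class here gathers steps in which the same bonds change; in this step a carbon-carbon bond forms and a carbon-nitrogen bond breaks; its fellow members are steps that start from one molecule, from a public data set, recomputed here. The class takes in which changing bonds share an atom and leaves out all else in a structure; in size the members go up to 10 non-hydrogen atoms. The reactant is one neutral molecule, its two formal charges balancing, and its backbone is one carbon-carbon double bond. The negative charge stands on C2, which bears no hydrogen. The positive charge stands on N6, and C5 is one of the three methyl carbons on that nitrogen, with its three hydrogens. The alkene carbon between them also bears a hydroxyl group, and it is the one atom linking C2 to N6. Counted along the bonds, C5 lies three bonds from C2. Two bonds change, and C5 is the atom they share: C5-N6 breaks and C5-C2 forms. The product has a new carbon-carbon bond at C2, which now bears two methyl groups and is neutral, and N6 now bears two methyl groups, neutral as well. Both barriers count from the minimum at the reactant end of the path, at B3LYP-D3(BJ)/def2-SVP, with geometries and harmonic frequencies of that level, as an ideal gas at 298.15 K and 1 atm; in this class one molecule passes through the saddle point. To reach a free energy of activation the electronic barrier is corrected for zero-point energy, for thermal enthalpy and, through minus the temperature times its change, for entropy. This step's barrier: 33.1 kcal/mol in electronic energy, 30.0 kcal/mol in free energy; the correction is -3.1 kcal/mol. The entropy term alone comes to -0.7 kcal/mol: a single molecule keeps its translation and nearly all its rotation on the way to the saddle point. 135 steps counted for the class: a median correction of -1.6 kcal/mol, four in five between -3.1 kcal/mol and -0.2 kcal/mol; this step's correction lies at the lower end of that range. On a further step of the class take 1.6 kcal/mol off the electronic barrier and keep a margin of 1.5 kcal/mol: that held in at least four of five counted steps. 33.1 kcal/mol less 1.6 kcal/mol leaves 31.5 kcal/mol; computed: 30.0 kcal/mol; the gap, 1.5 kcal/mol, lies inside the margin. This step's electronic barrier is better taken from ωB97M-V/def2-TZVP, which on the same geometries gives 40.4 kcal/mol.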